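`C/[C:7](c1ccccc1Cl)=[S+:8]\[O-:4].FC(F)(F)[C:1]#[CH:6]`

Start with the ring of five atoms in which the bonds change: C7, S8, O4, C1 and C6. Names can wait; the drawing comes first: `C/[C:7](c1ccccc1Cl)=[S+:8]\[O-:4].FC(F)(F)[C:1]#[CH:6]>>C[C@:7]1(c2ccccc2Cl)[S:8][O:4][C:1](C(F)(F)F)=[CH:6]1`. As drawn, from left to right, this step is a 1,3-dipolar cycloaddition of a sulfine (a thiocarbonyl oxide) to an alkyne.

Check the left side atom by atom. C7 carries a methyl group and a chlorophenyl ring, with the chlorine on the ring carbon next to the point of attachment, and C7 is drawn double to S8. S8 bears the formal positive charge. O4, attached to S8, bears the formal negative charge. The other partner is an alkyne: C1 carries the trifluoromethyl group, C6 carries the hydrogen, and a triple bond joins the two.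

Now check the right side just as closely. Two bonds form: C7-C6 and O4-C1. Which end of the alkyne meets which end of the sulfine is fixed by the drawing: C6 is joined to C7, and C1 is joined to O4. C7-S8 drops to a single bond. C6-C1 is drawn double on this side. S8-O4 is drawn as a single bond on both sides, and the formal charges on S8 and O4 are gone. The drawn ring holds C7, S8, O4, C1 and C6, and C7 keeps its methyl group and its chlorophenyl ring.

That much is drawing. Anything past it needs numbers, and numbers need a convention. The level is B3LYP-D3(BJ)/def2-SVP in the gas phase and the energies are given in electronic energy, unless something else is named; a barrier is counted from the complex of the two partners. Bond orders are Wiberg bond orders in the IAO basis. Along the path the bonds change in one stage.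

Take a point on the way up: how far apart stand C7 and C6, and O4 and C1, and at what energy? At 26% of the stretch of the path in which the bonds change the electronic energy at B3LYP-D3(BJ)/def2-SVP in the gas phase is 16.1 kcal/mol above the complex of the two partners, with C7-C6 at 2.41 Å (bond order 0.17), O4-C1 at 2.24 Å (0.17).

Now the saddle point itself, with the same four atoms in view. Where on the stretch does the transition state lie? The transition state lies at 39% of the stretch of the path in which the bonds change. How high does it stand? The calculation gives a barrier in electronic energy above the complex of the two partners at B3LYP-D3(BJ)/def2-SVP in the gas phase that comes to 18.3 kcal/mol, and beside it a barrier in electronic energy above the complex of the two partners at ωB97M-V/def2-TZVP//B3LYP-D3(BJ)/def2-SVP in the gas phase that comes to 24.4 kcal/mol. How far have C7-C6 and O4-C1 come there, taken as a pair? The two forming bonds have made 30% of their change in bond order at the transition state, on average: by that measure (under 40% early, over 60% late) it is early; where it lies on the way, in per cent of the stretch, is another measure.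

Beyond the saddle point, at what lengths do C7-C6 and O4-C1 stand, and at what energy? At 51% of the stretch of the path in which the bonds change the electronic energy at B3LYP-D3(BJ)/def2-SVP in the gas phase is 15.6 kcal/mol above the complex of the two partners, with C7-C6 at 2.12 Å (bond order 0.50), O4-C1 at 1.95 Å (0.48). At 51% of that stretch the path is not yet at its end: the energy there lies 69.6 kcal/mol above the minimum at the product end of the path. The step as drawn has a reaction energy of -54.0 kcal/mol in electronic energy between the minima at the two ends of the path at B3LYP-D3(BJ)/def2-SVP in the gas phase. The def2-SVP basis is too small for the bonds of oxidised sulfur. On the same geometries the more reliable ωB97M-V/def2-TZVP gives this step a reaction energy of -48.1 kcal/mol.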